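What happens to the barrier when dichlorocarbene adds to a terminal alkyne and the trifluoromethyl group near the triple bond gives way to a 3-methoxyphenyl group?

Good question, and the place to begin is the drawing, before any energy comes in. Here is the trifluoromethyl member: `[Cl:5][C:7][Cl:4].CC(C)(C(F)(F)F)[C:1]#[CH:8]>>CC(C)(C(F)(F)F)[C:1]1=[CH:8][C@@:7]1([Cl:5])[Cl:4]`. C7 is the carbene carbon and bears both chlorine atoms. C8 is the alkyne end and carries a hydrogen. C1 is the inner alkyne carbon, joined to a saturated quaternary carbon with two methyl groups. Two bonds form, C7-C8 and C7-C1, and both end at C7. The product is `CC(C)(C1=CC1(Cl)Cl)C(F)(F)F`, with a ring of three carbons.

Now the change. The third substituent on that quaternary carbon is the trifluoromethyl group here and a 3-methoxyphenyl group in the other member, whose alkyne is `[CH:8]#[C:1]C(C)(C)c1cccc(OC)c1`. Neither group sits on a reacting atom: each hangs on the carbon next to C1.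

From the structures alone, one would expect the carbene to attack as an electrophile through its empty orbital, and the barrier should fall as the alkyne gets richer in electrons. The forecaster reasoned that the saturated carbon would stop any conjugation with the triple bond. The forecaster judged that the trifluoromethyl group would pull density away from C1 and C8. The aryl group should be roughly neutral through the bonds, and its pi cloud could ease the positive charge developing on the alkyne fragment. The forecaster concluded that the 3-methoxyphenyl member would have the lower barrier, and that the one intervening saturated carbon would limit the gap between the members.

Energies are given in electronic energy at ωB97M-V/def2-TZVP//B3LYP-D3(BJ)/def2-SVP in the gas phase, unless something else is named, and a barrier is counted from the separated molecules. The blind forecast that the 3-methoxyphenyl member would have the lower barrier holds: the barrier in electronic energy above the separated molecules at ωB97M-V/def2-TZVP//B3LYP-D3(BJ)/def2-SVP in the gas phase for the trifluoromethyl member, 3.1 kcal/mol, is higher than that for the 3-methoxyphenyl member, 2.0 kcal/mol. On the size of the gap, the blind forecast of 1.5 kcal/mol for the gap by which the 3-methoxyphenyl member would lie below the other, both barriers taken in electronic energy above the separated molecules at ωB97M-V/def2-TZVP//B3LYP-D3(BJ)/def2-SVP in the gas phase, came out 0.4 kcal/mol too large, which counts as a hit. From one member to the other, the barrier in electronic energy above the separated molecules at ωB97M-V/def2-TZVP//B3LYP-D3(BJ)/def2-SVP in the gas phase of the 3-methoxyphenyl member lies 1.1 kcal/mol below that of the trifluoromethyl member.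

Now look at each transition state. Bond orders are Wiberg bond orders in the IAO basis and charges are IAO charges, at B3LYP-D3(BJ)/def2-SVP. The transition state is early in both members. The varied group hangs next to C1. The bond to ask about now is C7-C1, with C7-C8 beside it. C7-C1 at the transition state of the trifluoromethyl member, 2.18 Å, is shorter than C7-C8, 2.60 Å. For the 3-methoxyphenyl member, C7-C1 at the transition state of the 3-methoxyphenyl member, 2.17 Å, is shorter than C7-C8, 2.61 Å. Set side by side, the two members are about the same in the C7-C8 distance, the C7-C1 distance, the charge on C7 and the charge on C1, all at the transition state. At the alkyne end, the charge on C8 at the transition state of the trifluoromethyl member, -0.17 e, is more positive than that at the transition state of the 3-methoxyphenyl member, -0.20 e.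

At the far end of the step, the reaction energy in electronic energy between the separate, relaxed molecules of the two sides at ωB97M-V/def2-TZVP//B3LYP-D3(BJ)/def2-SVP in the gas phase for the trifluoromethyl member, -68.4 kcal/mol, and that for the 3-methoxyphenyl member, -69.0 kcal/mol, are about the same. For a second view of the barriers, the barrier in electronic energy above the separated molecules at B3LYP-D3(BJ)/def2-SVP in the gas phase for the trifluoromethyl member, -1.9 kcal/mol, is higher than that for the 3-methoxyphenyl member, -3.1 kcal/mol.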